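Which groups sit at the reacting atoms? The reaction as drawn is `[CH2:4]=[S+:3][O-:6].C[C:9](C)=[CH:1]C(F)F>>C[C:9]1(C)[CH2:4][S:3][O:6][C@H:1]1C(F)F`. In the alkene, C9 carries two methyl groups and C1 carries one hydrogen and a difluoromethyl group, with a double bond between the two carbons. In the three-atom partner, C4 is a methylene end, double-bonded to S3. S3 bears a formal positive charge, and O6, bonded to S3, bears a formal negative charge.

Which atoms end up joined? The product links the methylene end C4 to C9, the carbon with the two methyl groups. At the other end it links O6 to C1, the carbon with the difluoromethyl group. S3 remains bonded to C4 and to O6, and C1 remains bonded to C9.

What does the product look like? Read around the ring, the atoms run C9, C4, S3, O6, C1 and back to C9, a ring of five atoms. The formal charges are gone: S3 is a neutral sulfur with two single bonds. The two methyl groups remain on C9, and the difluoromethyl group remains on C1, which is drawn as a stereocentre.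

How many bonds are made in this step? Two: a new carbon-carbon bond and a new carbon-oxygen bond, both within one reaction step. Two double bonds of the reactants, the carbon-sulfur one and the carbon-carbon one, stand as single bonds in the product.

What shape does the saddle point take? Its reacting atoms form a ring of five atoms, and the transition state is endo.

Each number in a solvent rests on single points at the gas-phase geometries, in electronic energy at B3LYP-D3(BJ)/def2-SVP, and is set against the gas phase; the barrier is counted from the complex of the two partners; up to 0.5 kcal/mol counts as about the same. The calculation finds a barrier of 21.8 kcal/mol in the gas phase.

In the conductor-like model acetonitrile lowers the barrier by 0.7 kcal/mol and toluene lowers it by 0.3 kcal/mol: the second counts as about the same as in the gas phase. In SMD acetonitrile lowers the barrier by 2.1 kcal/mol and toluene lowers it by 1.3 kcal/mol.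

For acetonitrile SMD leaves the barrier 1.4 kcal/mol below the conductor-like model's, the larger of the two gaps between the models.

The charges are IAO charges. The labelled atoms are C1 and C9 of the alkene and C4, S3 and O6 of the three-atom partner: C4-C9 forms, O6-C1 forms, C4-S3 drops to a single bond and C9-C1 drops to a single bond. At the transition state the labelled atoms bear 0.55 e less charge, signs aside, than at the reactant end of the path. Of every 100 steps computed alike whose labelled atoms bear over 0.10 e less charge, signs aside, at the transition state, acetonitrile in the conductor-like model lowers the barrier in 30, leaves it about the same in 35 and raises it in 35: this step is one of the 30 with the lower barrier; in SMD acetonitrile lowers this step's barrier.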